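The bonds that have to be made and broken are read from the labelled reaction: `CS[C:2](=[S:1])[O:5][C:8](C)(C)[CH2:3]c1ccco1>>CS[C:2]([SH:1])=[O:5].C[C:8](C)=[CH:3]c1ccco1`. The step drawn here, read from left to right, is a Chugaev elimination. On the product side H3-S1 is the new bond, while C3-H3 and C8-O5 are gone. The reactant `CS[C:2](=[S:1])[O:5][C:8](C)(C)[CH2:3]c1ccco1` is a dithiocarbonate ester. Its central carbon, C2, carries a methylthio group, the thiocarbonyl sulfur S1 and the ester oxygen O5. O5 links C2 to C8, which bears two methyl groups and is bonded to C3. C3 is a methylene carbon carrying H3, a second hydrogen and a furan ring, attached through the ring carbon next to the ring oxygen. One product is the dithiocarbonic acid `CS[C:2](=[O:5])[SH:1]`, in which C2-S1 drops to a single bond and O5-C2 rises to a double bond. S1 now carries the former H3, which passes from C3 to S1. The other product is the alkene `C[C:8](C)=[CH:3]c1ccco1`, in which C3-C8 rises to a double bond; C3 carries one hydrogen and the furan ring, and C8 the two methyl groups. S1, C2, O5, C8, C3 and H3 make up the ring of six atoms formed at the transition state. The two levels differ in how the energy is computed, not in the structures: the geometries are those of B3LYP-D3(BJ)/def2-SVP; each reaction energy is taken between the separate, relaxed molecules of the two sides; electronic energies in the gas phase are used throughout. From B3LYP-D3(BJ)/def2-SVP to ωB97M-V/def2-TZVP this step's reaction energy goes from 11.1 kcal/mol to 11.4 kcal/mol: the reaction energy shifts by +0.3 kcal/mol. Over 148 counted steps of this class, the shift has its median at -2.2 kcal/mol; -3.2 kcal/mol to -0.7 kcal/mol holds eight of ten; this step, one of those counted, lies over that span. On a further step of the class, the estimate of the reaction energy at ωB97M-V/def2-TZVP is the value at B3LYP-D3(BJ)/def2-SVP less 2.2 kcal/mol; 1.5 kcal/mol is the margin, as far as that span reaches from the median; the margin tells how well the one level can stand in for the other in this class, not how accurate either is. For this step the rule yields 11.1 kcal/mol less 2.2 kcal/mol, that is 8.9 kcal/mol, against 11.4 kcal/mol at ωB97M-V/def2-TZVP; the two values lie 2.5 kcal/mol apart, outside the margin.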